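Which bonds have to be made and broken in `C/[CH:6]=[C:8](/C)[CH2:2][CH2:9][NH2:4]>>C[CH2:6][C:8](C)=[CH2:2].[NH:4]=[CH2:9]`?

A carbon-hydrogen bond forms, a carbon-carbon bond breaks, a hydrogen-nitrogen bond breaks, a carbon-carbon single bond becomes a double bond, a carbon-nitrogen single bond becomes a double bond and a carbon-carbon double bond becomes a single bond: this step and the other members of its class, steps that start from one molecule, taken from two public data sets and computed anew, share this pattern of bonds. The sorting looks at the changing bonds and at which of them share an atom, at nothing beyond in the molecule; the members hold up to 10 non-hydrogen atoms.

C6-H4 has to form, and N4-H4 and C2-C9 have to break. H4 stands on N4 in the reactant and on C6 in the product.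

What carries these atoms? The reactant `C/[CH:6]=[C:8](/C)[CH2:2][CH2:9][NH2:4]` is an open chain with one carbon-carbon double bond and a primary amino group at its end. N4 bears H4 and one further hydrogen and is joined to C9. C9 and C2 are methylene groups, linked by the bond that is lost. C2 is joined to C8, which bears a methyl group. C6, the other end of the double bond, bears a methyl group and one hydrogen.

Which bonds change their order? C8-C6 drops to a single bond, C2-C8 rises to a double bond, and C9-N4 rises to a double bond.

Which atoms take part at the saddle point? There the reacting atoms form a ring of six atoms: H4, N4, C9, C2, C8 and C6.

What comes out? Two molecules do. The alkene `[CH2:2]=[C:8](C)[CH2:6]C` has its new double bond at the methylene end C2, and C6 now bears two hydrogens, the former H4 among them. The other product, `[CH2:9]=[NH:4]`, is methanimine, in which N4 bears one hydrogen.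

Measured from the minimum at the reactant end of the path, the two barriers share one level, B3LYP-D3(BJ)/def2-SVP, which also gave geometries and harmonic frequencies; the gas counts as ideal, 1 atm, 298.15 K; in this class one molecule passes through the saddle point. A Gibbs free energy of activation adds to the electronic barrier the changes in zero-point energy, thermal enthalpy and, times minus the temperature, entropy. A correction of -4.9 kcal/mol leads from this step's barrier of 47.8 kcal/mol in electronic energy to 42.9 kcal/mol in free energy. Among 44 steps of this class the correction runs from -5.0 kcal/mol to -2.7 kcal/mol in four cases of five, with -4.2 kcal/mol as its median; the step told here lies inside that range. For a further step of the class: its electronic barrier less 4.2 kcal/mol, margin 1.5 kcal/mol: enough in at least four of five counted steps. Applied here the rule yields 43.6 kcal/mol, the calculation 42.9 kcal/mol; that leaves 0.7 kcal/mol, which is inside the margin.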